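Let us take this case from the side of somebody who had only the drawings. What could the forecaster see? The two reactants, `C=[C:4](C)[CH:3](C)[C:2](C)=[O:8]` and `[OH2:9]`, the one product `C=[C:4](C)[C:2](C)([OH:8])[CH:3](C)[OH:9]`, and the list of bonds that change. What could it not see? Any number of the calculation at all.

Read the drawings yourself before we go on. In the reactant C4 is bonded to C3, and C3 is bonded to the carbonyl carbon C2. In the product C4 is bonded to C2. So C3-C4 breaks and C2-C4 forms. What happens to the water molecule? O9-H9 breaks, C3-O9 forms, and O8-H9 forms. The carbonyl bond C2-O8 drops to a single bond. The reacting atoms C2, C3, C4, O8, O9 and H9 form a ring of six atoms at the transition state.

Now the forecaster's reasoning. The forecaster pictured a single event in which the alkenyl carbon shifts while neutral water serves as nucleophile and as proton donor. It reasoned that water should be poor in both roles without a surrounding medium. The forecaster thought that the methyl groups would give mild help to positive character on C2 and C3, and that the pi system of the migrating group could bridge the two carbons. The forecaster judged that none of this would make up for the cost of breaking a carbon-carbon bond and a carbonyl pi bond while the water is taken apart, so it expected a very high barrier. For the geometry, the forecaster expected C4 to be bridged about evenly between C2 and C3, with the forming bond expected to be somewhat the longer of the two. From that even bridge the forecaster concluded that the transition state would be central.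

Then what does the calculation give? Geometry comes before energy. The saddle point has lengths of 1.65 Å for C2-C4 and 2.29 Å for C3-O9 and 1.53 Å for O8-H9 and 2.13 Å for C3-C4 and 1.04 Å for O9-H9 at the transition state. A word on terms: by bond order is meant the Wiberg bond order in the IAO basis, by charge the IAO charge, at B3LYP-D3(BJ)/def2-SVP on the data set's geometries. On the migrating carbon: C2-C4 stands at 75% of its change in bond order at the transition state, and C3-C4 stands at 75% of its change in bond order. And the water side of the ring? There C3-O9 stands at 22% of its change in bond order, while O8-H9 stands at 26% of its change in bond order and O9-H9 stands at 27% of its change in bond order. For the ring as a whole, the several forming and breaking bonds have made 45% of their change in bond order on average. The calculation also gives a synchronicity of 0.67 at the transition state. Where does the charge sit? The calculation puts 0.27 e on C2 at the transition state and 0.10 e on C3, and the two oxygens carry -0.67 e on O8 and -0.67 e on O9.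

Now you need the energies, and with them a convention: what follows is electronic energy at B3LYP-D3/TZVP in the gas phase wherever nothing else is named, with each barrier counted from the separate reactants, each as the data set optimised it on its own. The energies are the RGD1 data set's own, at B3LYP-D3/TZVP; the set assigned the saddle point to this reaction with a trained classifier and reports no path followed from it at a DFT level; bond orders and charges are ours, at B3LYP-D3(BJ)/def2-SVP on the data set's geometries. How high is the saddle point? The calculation gives a barrier of 62.4 kcal/mol in electronic energy at B3LYP-D3/TZVP in the gas phase (above the separate reactants, each as the data set optimised it on its own). Between the two sides it gives a 2.5 kcal/mol reaction energy in electronic energy at B3LYP-D3/TZVP in the gas phase (between the molecules of the two sides, each as the data set optimised it on its own). For the way back it gives a 59.9 kcal/mol reverse barrier in electronic energy at B3LYP-D3/TZVP in the gas phase (above the product as the data set optimised it on its own).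

That leaves the verdicts, item by item. On the height: the blind forecast of 65.0 kcal/mol for the barrier in electronic energy at B3LYP-D3/TZVP in the gas phase (above the separate reactants, each as the data set optimised it on its own) came out 2.6 kcal/mol too high. On the forming carbon-carbon bond: the blind forecast of 2.10 Å for C2-C4 at the transition state came out 0.45 Å too long. On the breaking carbon-carbon bond: the forecast of 2.05 Å for C3-C4 came out 0.08 Å too short, which counts as a hit. On the position of the saddle point: the blind forecast that the transition state would be central holds: this is a central transition state.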